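Both reactions share one reacting core and one event. The step, drawn for the member that carries the 4-methoxyphenyl group, is `COc1ccc([N+:7]([BH3-:9])=[CH2:3])cc1>>COc1ccc([N:7]([BH2:9])[CH3:3])cc1`. A nitrogen, N7, holds a boron, B9, with three hydrogens on it, and N7 is drawn with a double bond to a methylene carbon, C3. The drawing puts a positive charge on N7 and a negative charge on B9. One of the hydrogens on boron, H9, moves across to C3: H9-C3 forms and B9-H9 breaks. C3-N7 drops to a single bond, C3 ends as a methyl group and B9 keeps two hydrogens.

What differs between the two reactions? Only the group on N7. In one member it is the 4-methoxyphenyl group, joined through a ring carbon, with the methoxy group on the opposite side of the ring. In the other, `[BH3-:9][N+:7](=[CH2:3])C1OCCO1`, it is the 1,3-dioxolan-2-yl group, joined through the carbon that stands between the two ring oxygens. N7 keeps its three neighbours throughout, and it gains or loses no bond as drawn. The group therefore sits next to both atoms that trade H9, and on neither of them.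

Does a change in that position reach the barrier? For the energies, here the level is ωB97M-V/def2-TZVP//B3LYP-D3(BJ)/def2-SVP in the gas phase, energies are told in electronic energy and a barrier is measured from the reactant at its lowest located minimum, save where something else is named. The calculation finds that going from the 4-methoxyphenyl member to the 1,3-dioxolan-2-yl member lowers the barrier in electronic energy above the reactant at its lowest located minimum at ωB97M-V/def2-TZVP//B3LYP-D3(BJ)/def2-SVP in the gas phase by 2.4 kcal/mol, from 27.5 kcal/mol to 25.1 kcal/mol.

What does each transition state look like? The bond orders are of Wiberg's kind, in the IAO basis, at B3LYP-D3(BJ)/def2-SVP. Along the path, the transition state is early in both members.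

The group on N7 is one bond away from C3, which takes up H9, and one bond away from B9, which gives it up. How far has H9-C3 come in each member, how far has B9-H9 come, and how evenly do the two change? The two members are about the same in the mean share of their change in bond order that the two forming and breaking bonds have made, the share of its change in bond order that H9-C3 has made, the share of its change in bond order that B9-H9 has made and the synchronicity, all at the transition state.

Where does the step end? The products are `[BH2:9][N:7]([CH3:3])c1ccc(OC)cc1` and `[BH2:9][N:7]([CH3:3])C1OCCO1`, each with a methyl group and a boron with two hydrogens on N7. For these end points, the reaction energy in electronic energy between the reactant and the product, each at its lowest located minimum at ωB97M-V/def2-TZVP//B3LYP-D3(BJ)/def2-SVP in the gas phase for the 4-methoxyphenyl member, -31.0 kcal/mol, is higher than that for the 1,3-dioxolan-2-yl member, -33.3 kcal/mol.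

One question is left: what do the two barriers come to with the method that gave the geometries? There, the barrier in electronic energy above the reactant at its lowest located minimum at B3LYP-D3(BJ)/def2-SVP in the gas phase for the 4-methoxyphenyl member, 28.0 kcal/mol, and that for the 1,3-dioxolan-2-yl member, 27.0 kcal/mol, are about the same.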